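`COC(=O)c1cccc[c:6]1[O:8][C:2](C)=[S:5]>>COC(=O)c1cccc[c:6]1[S:5][C:2](C)=[O:8]`

`C[C:2](=[S:5])[O:8][c:6]1ccccc1Oc1ccccc1>>C[C:2]([S:5][c:6]1ccccc1Oc1ccccc1)=[O:8]`

The pair shown is made of two reactions of a single class: each time, from left to right as drawn, a 1,3 shift of an aryl group from oxygen to sulfur in O-aryl thiono compounds.

Both reactions share one frame: a benzene ring whose carbon C6 takes part, and a carbon C2 that bears a methyl group. Each has one molecule on the left-hand side and one on the right-hand side, and the two hold the same atoms. On the left-hand side of the methoxycarbonyl member and of the phenoxy member alike, C6 carries O8, O8 is joined to C2 by a single bond, and C2 carries S5 by a double bond.

The right-hand side differs in the same four bonds in both members. C6-S5 forms, and C6-O8 breaks. O8-C2 rises to a double bond, and C2-S5 drops to a single bond.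

One group is changed between the two reactions. In the methoxycarbonyl member it is an ester group, joined to the ring through its carbonyl carbon. In the phenoxy member it is a second benzene ring, joined to the first through an ether oxygen. On both sides of both reactions, this group stands on the ring carbon next to C6. It therefore sits beside an atom whose bonds change, and on no such atom itself. Counted along the bonds, its attaching atom lies two bonds from C6 and four from C2. It lies three bonds from O8 on the left-hand side and three from S5 on the right-hand side.

Both reaction energies are defined alike: the difference between the reactant and the product, each at its lowest located minimum, with the left-hand side subtracted; reaction energies are ranked with their signs, the more negative being the lower, and not ranked at 1.0 kcal/mol or less apart; the four numbers rest on the structures optimised in the gas phase; the level B3LYP-D3(BJ)/def2-SVP and electronic energy are common to the four reaction energies.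

Taken in the gas phase, the reaction energy is -9.0 kcal/mol in the methoxycarbonyl member's case and -11.9 kcal/mol in the phenoxy member's: a difference of 2.9 kcal/mol, and the phenoxy member lies lower.

For the reaction energy in a conductor-like polarizable continuum model of toluene the calculation returns -9.6 kcal/mol for the methoxycarbonyl member and -12.2 kcal/mol for the phenoxy member: a difference of 2.6 kcal/mol, and the phenoxy member lies lower.

The phenoxy member's reaction energy less the methoxycarbonyl member's equals the energy of an exchange on paper, in which the phenoxy member's reaction runs forwards and the methoxycarbonyl member's backwards.

From the gas phase to the conductor-like model of toluene, -0.6 kcal/mol is the shift of the methoxycarbonyl member's reaction energy and -0.3 kcal/mol that of the phenoxy member's; the difference between the two changes by 0.3 kcal/mol, from -2.9 kcal/mol to -2.6 kcal/mol.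

For 160 counted pairs from 145 reactions of the class, the median sizes are 0.3 kcal/mol for the shift of a reaction energy and 0.1 kcal/mol for the change of a difference; in eight pairs out of ten the change stays at 0.3 kcal/mol or less; for the 60 pairs that can be ranked in the gas phase, the ranking in the conductor-like model of toluene is the same in 53, reversed in none and too close to call in 7; this pair was itself counted for the class.

In the case of one more pair from this class, take the difference in the conductor-like model of toluene to be its value in the gas phase: within 0.3 kcal/mol of that value eight times out of ten; the lower member stays the lower in 53 of 60 pairs that can be ranked; single reaction energies are shifted at least twice as much, 0.3 kcal/mol against 0.1 kcal/mol in the median; the counts compare one setting with the other and give no verdict on the continuum model.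

This pair: a change of 0.3 kcal/mol in the difference, within the 0.3 kcal/mol that covers eight pairs in ten; the phenoxy member stays the lower member, in the gas phase and in the conductor-like model of toluene.

How often such an estimate holds was counted on some computed cases of the class; for further cases it may hold less often.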